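What happens to the atoms in this step, and how high is its barrier?

Start with the drawing, `C#[C:9][C:7](=O)O.C=[C:2]=[C:8](C)C>>C#[C:9][C:8](C)(C)[C:2](=C)[C:7](=O)O`, and with what sits on the reacting atoms. One reactant, `C#[C:9][C:7](=O)O`, is a terminal alkyne: C9 is its inner carbon, triply bonded to a carbon that bears hydrogen and singly bonded to C7, the carbon of a carboxylic acid group. The other reactant, `C=[C:2]=[C:8](C)C`, is an allene. Its central carbon, C2, has a double bond to a methylene end and a double bond to C8, and C8 bears two methyl groups. Neither C2 nor C8 carries a hydrogen.

Its class: steps of two public data sets, computed anew, in which bonds between the same elements form, break and change their order in the same pattern.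

Now take the bonds one at a time. C7-C9 breaks, which takes the carboxylic acid group off the alkyne. C2-C7 forms, which places that group on the central carbon of the allene. C8-C9 forms, which attaches the alkyne, through C9, to the carbon with the two methyl groups. C8-C2 drops to a single bond. Two bonds form and one breaks, and no hydrogen moves. The oxygens of the acid group stand in none of the changing bonds, and the carbon-carbon triple bond and the double bond to the methylene end appear in the product as they do in the reactants. At the transition state, the reacting atoms C2, C7, C8 and C9 form a ring of four atoms.

What is new in the product, `C#[C:9][C:8](C)(C)[C:2](=C)[C:7](=O)O`, is the pair of bonds C8-C9 and C2-C7: C8 now bears an ethynyl group beside its two methyl groups, and C2 bears the carboxylic acid group.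

Electronic energies in the gas phase, barriers from the separated molecules; both levels on geometries from B3LYP-D3(BJ)/def2-SVP.

From B3LYP/def2-SVP to B3LYP-D3(BJ)/def2-SVP this step's barrier goes from 65.8 kcal/mol to 57.2 kcal/mol: by -8.6 kcal/mol.

The 189 steps of its class computed alike show -7.1 kcal/mol in the median for that change, eight of ten between -8.6 kcal/mol and -5.6 kcal/mol: this step lies at the lower edge of that span.

What to allow for on a next step of this class computed alike: 1.5 kcal/mol around the barrier at B3LYP/def2-SVP with the class's median added, as in eight of ten or more of these steps.

On this step itself 65.8 kcal/mol with the median added gives 58.7 kcal/mol, 1.5 kcal/mol from the 57.2 kcal/mol at B3LYP-D3(BJ)/def2-SVP: within that allowance; taken as it is, the barrier at B3LYP/def2-SVP misses that at B3LYP-D3(BJ)/def2-SVP by 8.6 kcal/mol; this step is itself among the 189 steps counted.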